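Which carbon of `C=C(F)C=O` ends up bonded to the oxygen of `[O-][N+]#CBr`?

I start with the structures and label every reacting atom. The bromine compound reads `Br[C:5]#[N+:8][O-:6]`. Its chain runs from C5, which carries the bromine, through N8 to O6. N8 has the formal plus charge and O6 the formal minus charge. C5 and O6 are the two ends of that chain, and they are the atoms that take up new bonds. The other molecule reads `O=C[C:1](F)=[CH2:3]`. C1 carries the fluorine and the aldehyde group. C3 is a bare methylene end. C1 and C3 share the double bond. I have two ends on one side and two ends on the other. That leaves two ways to pair them, and I write both down.

One way is the substituted carbon at oxygen path: `Br[C:5]#[N+:8][O-:6].O=C[C:1](F)=[CH2:3]>>O=C[C@:1]1(F)[O:6][N:8]=[C:5](Br)[CH2:3]1`. Here C5-C3 forms and O6-C1 forms. The product is `O=C[C@@:1]1(F)[CH2:3][C:5](Br)=[N:8][O:6]1`. Its ring runs C1, O6, N8, C5, C3 and back to C1.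

The other way is the substituted carbon at carbon path: `Br[C:5]#[N+:8][O-:6].O=C[C:1](F)=[CH2:3]>>O=C[C@:1]1(F)[C:5](Br)=[N:8][O:6][CH2:3]1`. Here C5-C1 forms and O6-C3 forms. The product is `O=C[C@@:1]1(F)[CH2:3][O:6][N:8]=[C:5]1Br`. Its ring runs C1, C5, N8, O6, C3 and back to C1.

Each product has a five-membered ring. In each, C1-C3 drops to a single bond, and C5-N8 drops from a triple to a double bond. C5 keeps its bromine on both paths, and N8 stays between C5 and O6. C1 keeps the fluorine and the aldehyde group on both paths. What differs is the new neighbour of C1: O6 on one path, C5 on the other. The two paths start from the same pair of molecules, and only the pairing differs.

I rank nothing yet. I hold three questions open. How far have the new bonds come at each transition state? How high is each barrier? And what sets the two transition states apart?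

Before I judge any bond or atom, I fix one convention: the bond orders are of Wiberg's kind, in the IAO basis and the charges are IAO charges, at B3LYP-D3(BJ)/def2-SVP. In each path the reacting atoms form a ring of five atoms, and at the saddle point the aldehyde's carbonyl group is s-cis to the reacting C1-C3 double bond.

I take the substituted carbon at oxygen path now. Its saddle point shows C5-C3 at 2.22 Å and O6-C1 at 2.50 Å at the transition state of the substituted carbon at oxygen path. I note both distances and move on.

Now the substituted carbon at carbon path. Its saddle point shows C5-C1 at 2.28 Å and O6-C3 at 2.19 Å at the transition state of the substituted carbon at carbon path. How do these two new bonds stand against each other? At the transition state of the substituted carbon at carbon path, O6-C3 and C5-C1 are about equally far along. And where do both saddle points lie along their paths? The transition state is early in both paths.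

The geometry is done, and energy comes next. As a convention, energies are given in electronic energy at ωB97M-V/def2-TZVP//B3LYP-D3(BJ)/def2-SVP in the gas phase, unless something else is named, and a barrier is counted from the separated molecules. How high is each barrier? From the substituted carbon at carbon path to the substituted carbon at oxygen path the barrier in electronic energy above the separated molecules at ωB97M-V/def2-TZVP//B3LYP-D3(BJ)/def2-SVP in the gas phase goes down by 4.0 kcal/mol, from 12.2 kcal/mol to 8.2 kcal/mol. My answer on the fork: the substituted carbon at oxygen path is favoured over the substituted carbon at carbon path, of the paths computed.

What about the two products? The reaction energy in electronic energy between the separate, relaxed molecules of the two sides at ωB97M-V/def2-TZVP//B3LYP-D3(BJ)/def2-SVP in the gas phase on the substituted carbon at oxygen path, -62.1 kcal/mol, is lower than that on the substituted carbon at carbon path, -52.0 kcal/mol.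

Now I set the transition states side by side, one atom at a time. I begin at C5, the carbon with the bromine. The charge on C5 at the transition state of the substituted carbon at carbon path, -0.12 e, and that at the transition state of the substituted carbon at oxygen path, -0.11 e, are about the same. Next comes O6: I set a charge of -0.29 e on O6 at the transition state of the substituted carbon at oxygen path beside a charge of -0.27 e on O6 at the transition state of the substituted carbon at carbon path. Then the substituted carbon: I set a charge of 0.26 e on C1 at the transition state of the substituted carbon at oxygen path beside a charge of 0.21 e on C1 at the transition state of the substituted carbon at carbon path. Then the methylene carbon: I set a charge of -0.31 e on C3 at the transition state of the substituted carbon at oxygen path beside a charge of -0.24 e on C3 at the transition state of the substituted carbon at carbon path.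

One check remains on the barriers. The barrier in electronic energy above the separated molecules at B3LYP-D3(BJ)/def2-SVP in the gas phase on the substituted carbon at carbon path, 7.9 kcal/mol, is higher than that on the substituted carbon at oxygen path, 2.7 kcal/mol.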